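`c1c2cc(ccc2cc(c1)OC)-c1nnn([C@H]2[C@@H]3N(C2=O)[CH:7][C@H](C)S3)c1.[CH:6](C#N)=[CH2:5]`

How close must C7 and C5 come at the transition state of this step, and how high is the barrier there? Here is the reaction as drawn: `c1c2cc(ccc2cc(c1)OC)-c1nnn([C@H]2[C@@H]3N(C2=O)[CH:7][C@H](C)S3)c1.[CH:6](C#N)=[CH2:5]>>c1c(ccc2c1ccc(c2)-c1cn([C@@H]2C(N3[C@@H]2S[C@H]([C@@H:7]3[CH2:5][CH:6]C#N)C)=O)nn1)OC`. As drawn, the step is an attack of a carbon radical on an alkene that carries an acceptor group.

Start with the substrate. It has a four-membered ring carrying a carbonyl group, fused to a five-membered ring that holds sulfur. The triazole, with its methoxy-bearing naphthalene, hangs on the four-membered ring. What sits around the reacting carbon? C7 carries the unpaired electron and is bonded to the ring nitrogen and to the carbon bearing the methyl group. Now the acrylonitrile: C5 is its methylene end, and C6 bears the cyano group.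

Which bonds change? One bond forms, C7-C5, and none breaks. C5-C6 becomes single, and in the product the unpaired electron stands on C6, next to the cyano group. So you have two questions to ask of the transition state: how long is the new bond there, and how much has the alkene bond stretched?

The calculation returns C7-C5 of length 2.30 Å at the saddle point, with a C5-C6 length of 1.35 Å at the saddle point. Beside these stand C5-C6 at 1.33 Å in the path's first minimum, C7-C5 at 1.54 Å at the product end of the path and C5-C6 at 1.49 Å at the path's end.

And the energy? For this step, the scale is gas-phase free energy (Grimme's treatment of low modes, at 298 K and 1 atm), from the two partners' complex. OrbMol v2 (a neural network potential) gave structures and energies. The step has a barrier of 7.4 kcal/mol. Where does it finish? The computed step comes out at a reaction energy of -24.0 kcal/mol, between the minima at either end. Just one starting arrangement and conformer of the partners was followed. The potential approximates ωB97M-V in def2-TZVPD.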